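`[H]/[O+]=[C:3](/CN(O)CC)[NH:6][O-:7]>>CCN(O)C[C:3]1(O)[O:7][NH:6]1` is the first reaction, and `C[CH:4]=[CH2:1].[H]/[N:12]=[NH+:10]/[O-:8]>>C[CH:4]1[O:8][NH:10][NH:12][CH2:1]1` is the second reaction. They share no molecule. Each ends in a ring that was absent at the start.

What goes into the first reaction? One molecule goes in, `[H]/[O+]=[C:3](/CN(O)CC)[NH:6][O-:7]`. Its centre is the carbon C3. C3 is drawn with a double bond to an oxygen that carries a hydrogen and a positive formal charge. C3 also holds a methylene group, and that methylene group leads on to a nitrogen with a hydroxyl group and an ethyl group on it. The remaining neighbour of C3 is N6, a nitrogen with one hydrogen. N6 in turn is bonded to O7, an oxygen with a negative formal charge. The molecule thus carries one plus and one minus and is neutral overall.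

Which bonds change in it? At the start C3 and O7 are both attached to N6, with no bond drawn between them. C3-O7 forms. With that bond the atoms C3, N6 and O7 make a three-membered ring, drawn in `CCN(O)C[C:3]1(O)[O:7][NH:6]1`. The oxygen that was doubly bonded to C3 is now drawn as a hydroxyl group on C3, and both formal charges are gone. The side chain, with its methylene group, its nitrogen, its hydroxyl group and its ethyl group, is drawn unchanged. Every atom keeps the neighbours it had, and one atom pair has become bonded.

On what footing do the energies stand? All barriers here stand at ωB97M-V/def2-TZVP on geometries from B3LYP-D3(BJ)/def2-SVP in the gas phase; the first reaction's barriers are counted from the minimum at the reactant end of the path, the second's from the separated molecules. Zero-point and thermal terms come from the frequencies at B3LYP-D3(BJ)/def2-SVP, at 298.15 K.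

How high is the barrier to this ring closure in each of the five kinds of energy? The barrier of the first reaction, kind by kind, in kcal/mol: 32.8 (electronic energy), 32.0 (with zero-point energy), 31.6 (enthalpy), 33.4 (free energy, harmonic, 1 atm), 32.8 (free energy, low modes after Grimme, 1 M).

What goes into the second reaction? Two molecules go in. One is `C[CH:4]=[CH2:1]`, an alkene of three carbons. Its methylene end C1 is doubly bonded to C4, and C4 carries a methyl group and a hydrogen. The other is `[H]/[N:12]=[NH+:10]/[O-:8]`, a chain of three heteroatoms. N12 has one hydrogen and is doubly bonded to N10. N10 has a hydrogen and a positive formal charge and is bonded to O8, an oxygen with a negative formal charge.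

Which bonds change here? The two ends of the chain meet the two carbons of the alkene. C1-N12 forms and C4-O8 forms. C4-C1 drops to a single bond, and N10-N12 drops to a single bond. The product `C[CH:4]1[O:8][NH:10][NH:12][CH2:1]1` is a five-membered ring made of C4, O8, N10, N12 and C1. It has the methyl group on C4, one hydrogen on each nitrogen and no formal charge.

How high is this barrier, kind by kind? For the second reaction, in kcal/mol: 22.0 in electronic energy, 23.7 with zero-point energy, 22.6 as an enthalpy, 35.6 as a free energy (harmonic, 1 atm), 33.8 as a free energy (low modes after Grimme, 1 M).

Where are the two reactions alike in the drawings? In both, an oxygen with a negative formal charge sits next to a nitrogen, and a positive formal charge sits elsewhere in the same molecule. In both, that oxygen ends up bonded to a carbon, the new ring holds a nitrogen-oxygen bond, and the formal charges vanish.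

Where are they unlike? One ring has three atoms and the other has five. One new bond closes the one ring, and two new bonds close the other. One starting molecule carries hydroxyl groups and an ethyl group, while the other pair brings a carbon-carbon double bond and a methyl group. Which of these things is counted here? Of the features that are counted, the second reaction starts from two molecules, the first reaction from one; in neither is a hydrogen among the atoms whose bonds form or break.

What does zero-point energy do to each barrier? For this step the calculation finds that adding zero-point energy moves the first reaction's barrier by -0.8 kcal/mol and the second reaction's by +1.7 kcal/mol: the first reaction's step is the lower by 2.5 kcal/mol.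

Which step along the five kinds of energy moves each barrier furthest? Computed step by step, in both reactions the step that moves the barrier most is the entropy term: +1.8 kcal/mol in the first, +13.0 kcal/mol in the second.

How do the two entropy steps stand side by side? In numbers, from enthalpy to free energy (harmonic, 1 atm) the second reaction's barrier shifts by +13.0 kcal/mol and the first reaction's by +1.8 kcal/mol; 11.2 kcal/mol lies between the two steps, and the higher one is the second reaction's.

What does the change of standard state do? At 298.15 K a move of the standard state from 1 atm to 1 M takes 1.9 kcal/mol (RT ln 24.46) off a free-energy barrier where two molecules become one saddle point, as in the second reaction; where one species goes in, as in the first reaction, it changes nothing.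

Which barrier stands above the other at the two ends of the sequence? With both ends in view, in electronic energy the first reaction's barrier is the higher by 10.8 kcal/mol; in free energy (low modes after Grimme, 1 M) the second reaction's is, by 1.0 kcal/mol: the order has turned round.

How does this pair stand among other pairs of its kind? The step from enthalpy to free energy is the higher for the reaction from two molecules, as in 100 of 100 pairs of this kind. Where two molecules must meet, the saddle point has less freedom of motion than the separate molecules; the entropy lost, times the temperature, adds to the free-energy barrier.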